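`C/[C:1](C1OCCO1)=[S+:3]\[O-:5].C[C:8]#[C:4]Br`

Two bonds have to form: C1-C4 and O5-C8. C1-S3 drops to a single bond and C4-C8 drops to a double bond. Bromine stays on C4, a methyl group stays on C8, and the new ring has five atoms: C1, S3, O5, C8 and C4. As drawn, S3 carries a formal positive charge and O5 a formal negative one in the reactant; both are neutral in the product.

One change to keep in mind. The partner `C[C:8]#[C:4]Br` stays the same, and the group on C1 differs between `C/[C:1](=[S+:3]\[O-:5])C1OCCO1` and `C/[C:1](CC#N)=[S+:3]\[O-:5]`. In the first, C1 holds a ring carbon bonded to two oxygens; in the second, a methylene carbon that carries the cyano group. C1 gains a bond in this step. The varied group sits directly on that reacting atom.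

Open questions for later me: what happens to the barrier? Does anything move at C1-C4, the bond at the changed atom? Does O5-C8 respond as well? What about the charges, and where does the step end?

Convention for all the energies here: barriers are counted from the separated molecules; unless something else is named they are given in electronic energy, in the gas phase, at ωB97M-V/def2-TZVP//B3LYP-D3(BJ)/def2-SVP. The calculation gives a barrier for the 1,3-dioxolan-2-yl member of 23.1 kcal/mol in electronic energy above the separated molecules at ωB97M-V/def2-TZVP//B3LYP-D3(BJ)/def2-SVP in the gas phase. Next to it stands a barrier for the cyanomethyl member of 22.1 kcal/mol in electronic energy above the separated molecules at ωB97M-V/def2-TZVP//B3LYP-D3(BJ)/def2-SVP in the gas phase. Put directly, the barrier in electronic energy above the separated molecules at ωB97M-V/def2-TZVP//B3LYP-D3(BJ)/def2-SVP in the gas phase of the 1,3-dioxolan-2-yl member lies 1.1 kcal/mol above that of the cyanomethyl member.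

Now the two transition states, each looked at in turn. Terms first: by bond order is meant the Wiberg bond order in the IAO basis, by charge the IAO charge, at B3LYP-D3(BJ)/def2-SVP. As for position along the path, the transition state is early in both members.

C1 carries the varied group. The bond to ask about now is C1-C4, then O5-C8, then the charges on the atoms around them. Here the comparison runs like this: the two members are about the same in the C1-C4 distance, the O5-C8 distance, the charge on O5, the charge on C4 and the charge on C8, all at the transition state.

Back on the atom that carries the group, the charge on C1 at the transition state of the cyanomethyl member, -0.10 e, is more positive than that at the transition state of the 1,3-dioxolan-2-yl member, -0.13 e.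

And the end of the step, with the ring closed? Comparing the two products with their starting molecules, the reaction energy in electronic energy between the separate, relaxed molecules of the two sides at ωB97M-V/def2-TZVP//B3LYP-D3(BJ)/def2-SVP in the gas phase for the cyanomethyl member, -57.3 kcal/mol, is higher than that for the 1,3-dioxolan-2-yl member, -59.0 kcal/mol.

Turning back to the barriers once more, the barrier in electronic energy above the separated molecules at B3LYP-D3(BJ)/def2-SVP in the gas phase for the cyanomethyl member, 12.3 kcal/mol, and that for the 1,3-dioxolan-2-yl member, 12.8 kcal/mol, are about the same.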